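`COc1cccc(/[N:1]=[C:3](\C)[N-:2][N+:9]#[C:8]C)c1`

A methyl group sits on C8, a second methyl group sits on C3, and an aryl ring with a methoxy group meta to the nitrogen sits on N1 in `COc1cccc(/[N:1]=[C:3](\C)[N-:2][N+:9]#[C:8]C)c1>>COc1cccc(-[n:1]2[c:8](C)[n:9][n:2][c:3]2C)c1`. The step drawn here, read from left to right, is a ring closure of an N-imidoyl nitrile imine to a 4H-1,2,4-triazole. In the reactant, an open chain runs from N1 through C3, N2 and N9 to C8. N1 is doubly bonded to C3 and has the aryl carbon as its other neighbour. C3 is singly bonded to N2, which bears the formal negative charge. N9 bears the formal positive charge and is triply bonded to C8, the carbon at the far end of the chain. The new bond joins the two chain ends: C8-N1 forms, and it is the one bond of the step that is new in the drawing. A five-membered ring closes, made up of N1, C3, N2, N9 and C8. N1 then has three neighbours: the aryl carbon, C3 and C8. The product is drawn as a neutral molecule, with no formal charge on N2 or N9. In one Kekulé form of the ring, C3-N1 drops to a single bond and N2-C3 rises to a double bond, while C8-N9, triple in the reactant, is a double bond. In the product, N2 and N9 are adjacent ring atoms that carry no substituent. Every structure stays as optimised in the gas phase; a solvent model changes the energy alone; each barrier stands above the reactant at its lowest located minimum; the barriers told here are electronic energies, all at B3LYP-D3(BJ)/def2-SVP. In the gas phase this step's barrier is 5.0 kcal/mol; in a conductor-like polarizable continuum model of acetonitrile it is 6.0 kcal/mol: a change of +1.0 kcal/mol. Looking at all 44 counted steps of this class, a median shift of +0.9 kcal/mol is found, and a span of +0.3 kcal/mol to +1.4 kcal/mol for eight of ten; this step is one of the counted; it lies within that span. Where a further step of this class comes in, add 0.9 kcal/mol to its barrier in the gas phase to estimate the one in the conductor-like model of acetonitrile; the margin that goes with the estimate is 0.6 kcal/mol (so far does the span reach from its median); the margin is as wide as the shift scatters in the class and says nothing of a model's accuracy; with 0.6 kcal/mol of margin on 0.9 kcal/mol, eight cases of ten share the sign of the shift, while its size runs from +0.3 kcal/mol to +1.4 kcal/mol. On the present step 5.0 kcal/mol plus 0.9 kcal/mol comes out at 5.9 kcal/mol; the calculation in the conductor-like model of acetonitrile gives 6.0 kcal/mol; the gap, 0.1 kcal/mol, lies inside the margin; without the 0.9 kcal/mol of the rule the gap is 1.0 kcal/mol.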